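Consider `CC(O[N:2]=[O:6])C(C)[OH:5]>>CC1O[N:2]([OH:6])[O:5]C1C` beside `C[C@:11](N)([O:8]O)[C@H:3](N)[OH:10]>>C[C@@:11](N)([OH:10])[C@@H:3](N)[O:8]O`. Do the ring closure of a hydroxy nitrite, in which a hydrogen passes from oxygen to oxygen, and the exchange of a hydroperoxy and a hydroxyl group between two neighbouring carbons have barriers that lie close to each other, in electronic energy and in free energy alike?

The first reaction starts from one open-chain molecule, `CC(O[N:2]=[O:6])C(C)[OH:5]`. It is a chain of four carbons whose two inner carbons each carry a methyl end, a hydrogen and an oxygen. One of these oxygens belongs to a nitrite ester group: it is bonded to N2, and N2 is drawn with a double bond to the terminal oxygen O6. The other oxygen is O5, the oxygen of a free hydroxyl group, and it holds H5. Four changes can be read off the drawing. O5-N2 forms, which ties the hydroxyl oxygen to the nitrogen of the neighbouring ester. O5-H5 breaks. O6-H5 forms, and the hydrogen ends on the oxygen that was terminal. N2-O6 drops to a single bond. At the transition state the reacting atoms O5, N2, O6 and H5 form a ring of four. The product is `CC1O[N:2]([OH:6])[O:5]C1C`. It holds a ring of five atoms, made of the two inner carbons, their two oxygens and the nitrogen, and the nitrogen carries a hydroxyl group outside that ring. New at the end are the ring and the hydroxyl group on nitrogen; gone are the nitrogen-oxygen double bond and the hydroxyl group on carbon.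

The second reaction also starts from one open-chain molecule, `C[C@:11](N)([O:8]O)[C@H:3](N)[OH:10]`. Its core is a pair of neighbouring carbons, C11 and C3. C11 bears a methyl group, an amino group and, through O8, a hydroperoxy group. C3 bears a hydrogen, an amino group of its own and the hydroxyl oxygen O10. Here too four changes are drawn. C11-O8 breaks and C3-O8 forms, which carries the hydroperoxy group from one carbon to its neighbour. C3-O10 breaks and C11-O10 forms, which carries the hydroxyl group the opposite way. O10 is drawn with its hydrogen on both sides of the arrow, and O8 keeps its second oxygen. At the transition state the reacting atoms C11, O8, C3 and O10 form a ring of four. The product is `C[C@@:11](N)([OH:10])[C@@H:3](N)[O:8]O`. It bears the very groups of the reactant, with the two oxygen groups in exchanged places, and it is an open chain like the molecule it came from. Both carbons are drawn as stereocentres on either side of the arrow.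

Side by side, the two reactions share several features. Each turns one molecule into an isomer of itself. Each involves oxygen groups on two adjacent carbons, and in each two bonds form. The differences are many. The four reacting atoms are a nitrogen, two oxygens and a hydrogen in one case, two carbons and two oxygens in the other. One reaction closes a ring and gives up a double bond; the other leaves the count of rings and of multiple bonds as it was. A nitrite ester stands in one molecule alone, amino groups and an oxygen-oxygen bond in the other alone. The drawings show connectivity and stereocentres; they single out none of these differences. Read off the drawings, one or more of the bonds that form or break in the first reaction end at a hydrogen atom, in the second reaction none does; both start from one molecule and end as one.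

Each barrier is counted from the minimum at the reactant end of the path; all stand at ωB97M-V/def2-TZVP on geometries from B3LYP-D3(BJ)/def2-SVP in the gas phase. Temperature 298.15 K; zero-point and thermal terms from a frequency calculation at B3LYP-D3(BJ)/def2-SVP. From electronic energy to free energy, the first reaction's barrier in kcal/mol reads 66.2 (electronic energy), 63.4 (zero-point energy added), 62.4 (enthalpy), 65.1 (free energy, harmonic, 1 atm), 64.6 (free energy, low modes after Grimme, 1 M). For the second reaction, in kcal/mol: 66.8 in electronic energy, 64.0 with zero-point energy, 64.3 as an enthalpy, 63.6 as a free energy (harmonic, 1 atm), 63.7 as a free energy (low modes after Grimme, 1 M). A move of the standard state from 1 atm to 1 M changes neither free-energy barrier: one species goes in and one saddle point comes out in each reaction. What is left of the last step once the standard state is set aside, about -0.5 in the first reaction and about 0.0 kcal/mol in the second, is the low modes' treatment after Grimme.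

For the ring closure and the group exchange, the two barriers lie within 1.0 kcal/mol of each other at both ends of the series, in electronic energy and in free energy (low modes after Grimme, 1 M). In the calculation, zero-point energy shifts the first reaction's barrier by -2.8 and the second's by -2.8 kcal/mol: the two steps are about the same. Counted off the drawings, the hydroxy nitrite has nine bonds to hydrogen and the amino hydroperoxide ten; the first reaction has nine modes above 2,500 cm-1 in the reactant and eight at the saddle point; the second has ten and ten; in both the first count equals the number of bonds to hydrogen atoms. As for the hydrogen shift beside the exchange among carbons and oxygens, of the two zero-point steps the modes above 2,500 cm-1 give -5.5 in the first reaction and 0.0 kcal/mol in the second, 5.5 kcal/mol apart, the lower in the first reaction; all other modes together give +2.7 in the first and -2.8 kcal/mol in the second. Set among pairs built like the present one, in 79 of 100 pairs of this kind the zero-point step is the lower where a hydrogen is among the atoms whose bonds form or break; in this pair the two steps are about the same. The hydroxy nitrite's closure has a family of its own: among the 445 reactions from one molecule, where a hydrogen goes from oxygen to oxygen, the zero-point step has a median of -3.3 and its first and last tenth at -4.4 and -1.8 kcal/mol: the first reaction's, -2.8 kcal/mol, lies between these two tenths. For the exchange of the two oxygen groups, -2.8 kcal/mol is the second reaction's zero-point step; the 2,894 reactions from one molecule with no hydrogen among the atoms whose bonds form or break, whose changing bonds close a ring of four, have a median of -1.9, with the first tenth at -3.3 and the last at -0.8 kcal/mol: it lies between the two tenths.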